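`O=C[C:6]([CH:3]=[CH2:2])=[CH2:4].CN(C)C(=O)C[CH:7]=[O:1]`

Two bonds have to be made in this reaction, C4-C7 and C2-O1: `O=C[C:6]([CH:3]=[CH2:2])=[CH2:4].CN(C)C(=O)C[CH:7]=[O:1]>>CN(C)C(=O)C[C@H:7]1[CH2:4][C:6](C=O)=[CH:3][CH2:2][O:1]1`. Nothing leaves. C7-O1 drops to a single bond, C4-C6 drops to a single bond, C3-C2 drops to a single bond, and C6-C3 rises to a double bond. As drawn, the product carries a six-membered ring made of O1, C2, C3, C6, C4 and C7. The formyl group stays on C6, and the side chain with the dimethylamide group stays on C7. The step drawn here, read from left to right, is a hetero-Diels-Alder reaction of a diene with a heterodienophile.

The saddle point and the minima on both sides were optimised at B3LYP-D3(BJ)/def2-SVP, and each of four other levels is a single point on those structures. The saddle point is endo, and the reacting atoms form a ring of six atoms there. For a chemist planning this step, the open questions are plain. How high does the saddle point stand above the two separated starting molecules? How far does that number differ from one level to the next? And how far does the reaction energy differ?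

One convention comes before any number: unless the sentence names something else, read every energy as electronic energy at B3LYP-D3(BJ)/def2-SVP in the gas phase and every barrier as measured from the separated molecules.

The first of the four levels is a change of basis set alone: from B3LYP-D3(BJ)/def2-SVP to B3LYP-D3(BJ)/6-31G(d)//B3LYP-D3(BJ)/def2-SVP the barrier, counted from the separated molecules, moves by 0.5 kcal/mol: the two values count as about the same; both barriers are in electronic energy in the gas phase. The second changes both functional and basis set: from B3LYP-D3(BJ)/def2-SVP to M06-2X/6-31G(d)//B3LYP-D3(BJ)/def2-SVP the barrier, counted from the separated molecules, rises by 1.3 kcal/mol; both barriers are in electronic energy in the gas phase. The third keeps the basis set of the optimisation and changes the functional: from B3LYP-D3(BJ)/def2-SVP to ωB97X-D/def2-SVP//B3LYP-D3(BJ)/def2-SVP the barrier, counted from the separated molecules, rises by 3.3 kcal/mol; both barriers are in electronic energy in the gas phase. The fourth keeps that third functional and changes the basis set: from B3LYP-D3(BJ)/def2-SVP to ωB97X-D/def2-TZVP//B3LYP-D3(BJ)/def2-SVP the barrier, counted from the separated molecules, rises by 7.5 kcal/mol; both barriers are in electronic energy in the gas phase.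

Now the barriers themselves, in the same order. The optimisation that located the saddle point gives a 14.8 kcal/mol barrier at B3LYP-D3(BJ)/def2-SVP in the gas phase, in electronic energy, above the separated molecules. The first single point comes to a 14.3 kcal/mol barrier at B3LYP-D3(BJ)/6-31G(d)//B3LYP-D3(BJ)/def2-SVP in the gas phase, in electronic energy, above the separated molecules. For the second, the making of the two new bonds costs a 16.1 kcal/mol barrier at M06-2X/6-31G(d)//B3LYP-D3(BJ)/def2-SVP in the gas phase, in electronic energy, above the separated molecules. The third single point comes to an 18.1 kcal/mol barrier at ωB97X-D/def2-SVP//B3LYP-D3(BJ)/def2-SVP in the gas phase, in electronic energy, above the separated molecules. The fourth stands at a 22.3 kcal/mol barrier at ωB97X-D/def2-TZVP//B3LYP-D3(BJ)/def2-SVP in the gas phase, in electronic energy, above the separated molecules.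

That leaves the ring product set against the two starting molecules. The optimised structures give a -31.9 kcal/mol reaction energy at B3LYP-D3(BJ)/def2-SVP in the gas phase, in electronic energy, between the separate, relaxed molecules of the two sides. The first single point yields a -31.6 kcal/mol reaction energy at B3LYP-D3(BJ)/6-31G(d)//B3LYP-D3(BJ)/def2-SVP in the gas phase, in electronic energy, between the separate, relaxed molecules of the two sides. The second yields a -38.2 kcal/mol reaction energy at M06-2X/6-31G(d)//B3LYP-D3(BJ)/def2-SVP in the gas phase, in electronic energy, between the separate, relaxed molecules of the two sides. From the third comes a -37.7 kcal/mol reaction energy at ωB97X-D/def2-SVP//B3LYP-D3(BJ)/def2-SVP in the gas phase, in electronic energy, between the separate, relaxed molecules of the two sides. From the fourth comes a -31.8 kcal/mol reaction energy at ωB97X-D/def2-TZVP//B3LYP-D3(BJ)/def2-SVP in the gas phase, in electronic energy, between the separate, relaxed molecules of the two sides.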